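Which groups sit on the reacting atoms of `C[C:4](C)=[C:9]=O.CC(Cl)=[C:3]=[O:1]>>C/C(Cl)=[C:3]1/[C:4](C)(C)[C:9](=O)[O:1]1`? In `C[C:4](C)=[C:9]=O`, C4 carries two methyl groups and a double bond to C9, and C9 carries a double bond to an oxygen atom with no label. In `CC(Cl)=[C:3]=[O:1]`, C3 carries a double bond to O1 and a double bond to an unlabelled carbon, and that carbon bears one methyl group and one chlorine atom.

Which of these groups stay as they are? The chlorine atom and its neighbouring methyl group stay on the unlabelled carbon, which is still doubly bonded to C3 in `C/C(Cl)=[C:3]1\[O:1][C:9](=O)[C:4]1(C)C`. The two methyl groups stay on C4. The unlabelled oxygen stays doubly bonded to C9.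

What joins the two molecules, then? Two bonds form between them. C4-C3 forms, and this ties the carbon with two methyl groups to the carbon that has the chlorine-bearing carbon as its neighbour. C9-O1 forms as well. Within the molecules, C4-C9 drops to a single bond on one side and C3-O1 drops to a single bond on the other. No bond breaks outright.

What ring comes out? The ring of `C/C(Cl)=[C:3]1\[O:1][C:9](=O)[C:4]1(C)C` has four atoms. Going round it, C3 is bonded to C4, C4 to C9, C9 to O1, and O1 back to C3. C9 now bears O1 and the doubly bonded oxygen, so the ring holds an ester group. The double bond at C3 points out of the ring to the carbon with the chlorine atom and the methyl group.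

How high is the barrier to this step?

Energies are electronic, at B3LYP-D3(BJ)/def2-SVP; the barrier is counted from the complex of the two partners; each number in a solvent rests on single points at the gas-phase geometries and is set against the gas phase; 0.5 kcal/mol or less counts as about the same.

For this step the calculation finds a barrier of 18.5 kcal/mol in the gas phase.

For acetonitrile, the conductor-like model lowers the barrier by 6.1 kcal/mol; SMD lowers it by 5.8 kcal/mol.

For toluene, the conductor-like model lowers the barrier by 3.2 kcal/mol; SMD lowers it by 2.5 kcal/mol.

Acetonitrile leaves the barrier 2.9 kcal/mol below where toluene leaves it, both in the conductor-like model.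

By charge is meant the IAO charge.

The labelled atoms are C3, C4, C9 and O1 as drawn: C4-C3 forms, C9-O1 forms, C4-C9 drops to a single bond and C3-O1 drops to a single bond.

Signs aside, the labelled atoms bear 0.11 e more charge at the transition state than at the reactant end of the path.

Take 100 steps computed alike whose labelled atoms bear over 0.10 e more charge, signs aside, at the transition state: acetonitrile in the conductor-like model lowers the barrier in 71 of them, leaves it about the same in 20 and raises it in 9; this step is among the 71 with the lower barrier; in SMD acetonitrile lowers this step's barrier.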